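`[Cl:7][C:1][Cl:9].CC(C)C[C:6]#[C:2]C(F)(F)F`

On the left side, C1 is the carbene carbon and carries the two chlorines Cl7 and Cl9, while in the alkyne C2 bears a trifluoromethyl group and C6 bears an isobutyl group through its methylene end: `[Cl:7][C:1][Cl:9].CC(C)C[C:6]#[C:2]C(F)(F)F>>CC(C)C[C:6]1=[C:2](C(F)(F)F)[C@:1]1([Cl:7])[Cl:9]`. As drawn, from left to right, this step is an addition of a singlet carbene to an alkyne (a cyclopropene forms). One of the two molecules on the left is dichlorocarbene, `[Cl:7][C:1][Cl:9]`, in which C1 has two bonds and no formal charge. The other is an alkyne, `CC(C)C[C:6]#[C:2]C(F)(F)F`, whose triple bond lies inside the chain, with no hydrogen on C2 or on C6. The groups at its two ends differ, so the alkyne is unsymmetrical as drawn. The right side holds one molecule, `CC(C)C[C:6]1=[C:2](C(F)(F)F)[C:1]1([Cl:7])[Cl:9]`, and every atom of the two molecules on the left is found in it. This molecule contains a three-membered ring. Two new bonds are drawn: C1-C6 forms and C1-C2 forms, and both start from the same carbon. No bond is drawn as broken. C6-C2, a triple bond on the left, drops to a double bond on the right, and this double bond is part of the ring. C1 has four bonds on the right. In this class two molecules become one; the level is B3LYP-D3(BJ)/def2-SVP in the gas phase, for geometries and harmonic frequencies too; a reaction energy here is the product side's energy less the reactant side's, taken between the separate, relaxed molecules of the two sides; each species counts as an ideal gas at 1 atm, 298.15 K. In electronic energy the reaction energy is -73.0 kcal/mol, in free energy -56.9 kcal/mol: this step's correction comes to +16.1 kcal/mol. +13.3 kcal/mol is the entropy term by itself: two freely moving molecules have become one, which trades translation and rotation for vibration; zero-point energy and thermal enthalpy make up the other +2.8 kcal/mol of the correction. Taking every class together, over 22,021 computed steps in which two molecules become one, none larger than 28 non-hydrogen atoms, the corrections have their median at +18.1 kcal/mol; +16.1 kcal/mol to +19.7 kcal/mol holds four in five; for a step whose class is not counted, that gives: electronic reaction energy plus 18.1 kcal/mol, margin 2.0 kcal/mol. That count is mostly of cycloadditions, though, and a whole class of any kind can lie outside its margin, often at about 15 kcal/mol. Among 239 counted steps of this class the median correction is +16.0 kcal/mol; +15.2 kcal/mol to +16.9 kcal/mol holds four in five; the step told here stands inside that range. To estimate the reaction energy in free energy of a further step of this class, add 16.0 kcal/mol to its electronic reaction energy and allow 0.9 kcal/mol, as far as that range reaches from the median; it is the correction's spread that the margin measures: how accurate the reaction energy is at this level is another matter. This step by the coarser rule: -54.9 kcal/mol, against -56.9 kcal/mol from the calculation, a gap of 2.0 kcal/mol, inside that rule's margin of 2.0 kcal/mol. By the class's median, -73.0 kcal/mol plus 16.0 kcal/mol, the estimate for this step is -57.0 kcal/mol: a gap of 0.1 kcal/mol to the computed -56.9 kcal/mol, inside the class's margin of 0.9 kcal/mol; of the two the class's rule lands nearer.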